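`CS[C:9](=[S:1])[O:8][C:6](C)(C)[CH2:5]C(=O)C(F)(F)F>>CS[C:9]([SH:1])=[O:8].C[C:6](C)=[CH:5]C(=O)C(F)(F)F`

`CS[C:9](=[S:1])[O:8][C:6](C)(C)[CH2:5]COC(C)=O>>CS[C:9]([SH:1])=[O:8].CC(=O)OC[CH:5]=[C:6](C)C`

The pair shown is made of two reactions of a single class: each time, from left to right as drawn, a Chugaev elimination.

Both reactions share one frame on the left-hand side: C6 carries two methyl groups and is joined through O8 to C9, C9 carries a methylthio group and a double bond to S1, and C5, bonded to C6, carries H5. In each reaction the left-hand side is this one molecule and the right-hand side is two molecules. One of the two holds C9, O8, S1, H5 and the methylthio group, and it is the same molecule in both reactions. The other holds C5, C6, the two methyl groups and the group that differs.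

The new bond H5-S1 forms. C5-C6 rises to a double bond, and O8-C9 rises to a double bond. H5-C5 breaks, C6-O8 breaks, and C9-S1 drops to a single bond.

The one changed group stands on C5, an atom whose bonds change, on both sides of each reaction. On the left-hand side C5 bears it beside H5, and on the right-hand side C5 bears it as an alkene carbon. In the trifluoroacetyl member, a carbonyl carbon is bonded directly to C5, and that carbon bears a trifluoromethyl group. In the acetoxymethyl member, a methylene carbon is bonded directly to C5, and that carbon bears the oxygen of an acetate ester, one atom further off.

The structures of reactants and products were optimised once, at B3LYP-D3(BJ)/def2-SVP, and their harmonic frequencies come from that level too; a reaction energy is, for both members, the difference between the separate, relaxed molecules of the two sides, left-hand side subtracted from right-hand side; the level B3LYP-D3(BJ)/def2-SVP and the gas phase are common to the four reaction energies; lower means further towards the negative; at 1.0 kcal/mol or less apart, two reaction energies are too close to call; in the free energies the temperature is 298.15 K and each molecule is an ideal gas at 1 atm; two product molecules have more free motion than the one reactant had, and only the free energy counts that gain of entropy.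

Taken in electronic energy, the reaction energy is 8.3 kcal/mol in the trifluoroacetyl member's case and 15.9 kcal/mol in the acetoxymethyl member's: the trifluoroacetyl member is lower in reaction energy by 7.6 kcal/mol.

For the reaction energy in free energy the calculation returns -10.2 kcal/mol for the trifluoroacetyl member and -4.4 kcal/mol for the acetoxymethyl member; the difference comes to 5.8 kcal/mol, and the lower value belongs to the trifluoroacetyl member.

Run the acetoxymethyl member's reaction forwards and the trifluoroacetyl member's backwards, on paper: the energy of that exchange is the acetoxymethyl member's reaction energy less the trifluoroacetyl member's.

The shifts from electronic energy to free energy are -18.5 kcal/mol (the trifluoroacetyl member) and -20.3 kcal/mol (the acetoxymethyl member); with its sign, the difference is +7.6 kcal/mol before and +5.8 kcal/mol after the change, 1.8 kcal/mol apart.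

In this class, where 124 pairs of 141 reactions are counted, a reaction energy shifts by 18.4 kcal/mol in the median, a difference by 0.6 kcal/mol (sizes only); eight in ten differences change by 1.0 kcal/mol at most; a lower member is named in electronic energy in 96 pairs; in free energy that member stays lower in 85, gives way in none, and the call is too close in 11; the pairs counted for the class include this pair.

In the case of one more pair from this class, no correction is applied: the difference in electronic energy is taken over in free energy, and eight times out of ten that misses by 1.0 kcal/mol or less; the lower member stays the lower in 85 of 96 pairs that can be ranked; a difference changes by 0.6 kcal/mol in the median, a reaction energy on its own shifts by 18.4 kcal/mol: at least twice as much; the counts compare one setting with the other and give no verdict on the harmonic treatment.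

For this pair the rule is off by 1.8 kcal/mol, a miss outside the 1.0 kcal/mol that covers eight pairs in ten; in electronic energy as in free energy, the lower reaction energy belongs to the trifluoroacetyl member.

How often such an estimate holds was counted on some computed cases of the class; for further cases it may hold less often.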